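`CC(=O)/[CH:8]=[N+:5](\C)[CH2-:3].FC(F)(F)[CH:1]=[CH2:4]`

What happens to this cycloaddition when the methyl group on C1 is exchanged for a trifluoromethyl group?

Let us begin with the drawing, and take the trifluoromethyl case as it stands: `CC(=O)/[CH:8]=[N+:5](\C)[CH2-:3].FC(F)(F)[CH:1]=[CH2:4]>>CC(=O)[C@H:8]1[N:5](C)[CH2:3][CH2:4][C@@H:1]1C(F)(F)F`. In the dipole `[CH2-:3]/[N+:5](C)=[CH:8]/C(C)=O`, the methylene end C3 carries the formal negative charge, N5 carries the formal positive charge and a methyl group, and C8 carries an acetyl group. The alkene has two carbons: C4 is a bare methylene end, and C1 holds the group that varies. The two alkenes you are comparing are `[CH2:4]=[CH:1]C(F)(F)F` and `[CH2:4]=[CH:1]C`, and the dipole stays the same in both. Two bonds form, C8-C1 and C3-C4, and the product as drawn holds a five-membered ring. The group you are asking about sits directly on C1, an atom that gains a bond.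

Here is how one might reason from the structures alone. The forecaster reasoned that a strong acceptor on C1 would pull the alkene's empty orbital down toward the ylide's filled orbital. It reasoned that the same group would stabilise negative charge gathering at C1. The methyl group should do the opposite in a mild way by raising the alkene's orbitals. The forecaster concluded that the trifluoromethyl member would have the lower electronic barrier, by a noticeable gap.

Unless something else is named, barriers are counted from the separated molecules and given in electronic energy, in the gas phase, at ωB97M-V/def2-TZVP//B3LYP-D3(BJ)/def2-SVP. On the direction, the blind forecast that the trifluoromethyl member would have the lower barrier holds: the barrier in electronic energy above the separated molecules at ωB97M-V/def2-TZVP//B3LYP-D3(BJ)/def2-SVP in the gas phase for the methyl member, 4.6 kcal/mol, is higher than that for the trifluoromethyl member, -0.5 kcal/mol. The blind forecast of 4.0 kcal/mol for the gap by which the trifluoromethyl member would lie below the other, both barriers taken in electronic energy above the separated molecules at ωB97M-V/def2-TZVP//B3LYP-D3(BJ)/def2-SVP in the gas phase, came out 1.1 kcal/mol too small, which counts as a hit. Set side by side in the calculation, the barrier in electronic energy above the separated molecules at ωB97M-V/def2-TZVP//B3LYP-D3(BJ)/def2-SVP in the gas phase of the trifluoromethyl member lies 5.1 kcal/mol below that of the methyl member.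

Now take a patient look at each member's transition state. The changed group stands on C1, and the bond to ask about next is C8-C1. In the optimised structures, C8-C1 at the transition state of the methyl member, 2.53 Å, is shorter than that bond at the transition state of the trifluoromethyl member, 2.62 Å. Then comes the bond at the other end of the alkene: C3-C4 at the transition state of the trifluoromethyl member, 2.27 Å, is longer than that bond at the transition state of the methyl member, 2.23 Å. Inside each member you can compare the two distances as well. For the methyl case, C8-C1 at the transition state of the methyl member, 2.53 Å, is longer than C3-C4, 2.23 Å. For the trifluoromethyl case, C8-C1 at the transition state of the trifluoromethyl member, 2.62 Å, is longer than C3-C4, 2.27 Å.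

How far have the two bonds come at this point? Here the bond orders are of Wiberg's kind, in the IAO basis, at B3LYP-D3(BJ)/def2-SVP. On that measure, the mean share of their change in bond order that the two forming bonds have made at the transition state of the methyl member, 29%, is larger than that at the transition state of the trifluoromethyl member, 22%, and the transition state is early in both members. How evenly do the two bonds change? The synchronicity at the transition state of the trifluoromethyl member, 0.74, is smaller than that at the transition state of the methyl member, 0.80.

You will also want to know where the step ends: the reaction energy in electronic energy between the separate, relaxed molecules of the two sides at ωB97M-V/def2-TZVP//B3LYP-D3(BJ)/def2-SVP in the gas phase for the methyl member, -61.2 kcal/mol, is higher than that for the trifluoromethyl member, -63.2 kcal/mol. Beside the barriers you have already seen stands a second pair: the barrier in electronic energy above the separated molecules at B3LYP-D3(BJ)/def2-SVP in the gas phase for the methyl member, 0.9 kcal/mol, is higher than that for the trifluoromethyl member, -5.2 kcal/mol.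

One question remains for you. And the C8-C1 distance at the transition state: does it go along with the barrier in this pair?

In this pair the lower barrier in electronic energy above the separated molecules at ωB97M-V/def2-TZVP//B3LYP-D3(BJ)/def2-SVP in the gas phase goes with the longer C8-C1 distance at the transition state.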